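Bonds to make and break, by label, from `COC[C@:1]1(F)[CH:6]=[CH:3][C:7]1=O>>COC/[C:1](F)=[CH:6]/[CH:3]=[C:7]=O`: C7-C1 is the one bond to break, and no new pair of atoms is joined. As drawn, from left to right, this step is an electrocyclic ring opening of a cyclobutenone to a vinylketene. Reactant: a four-membered ring of C1, C6, C3 and C7, with a double bond between C3 and C6 and C7 as the carbonyl carbon. C1 is the stereocentre, carrying fluorine and a methoxymethyl group. C3 and C6 carry one hydrogen each. Product: an open chain running C1, C6, C3, C7. C6-C1 rises to a double bond. C3-C6 drops to a single bond. C7-C3 rises to a double bond, and C7 then carries two double bonds, one to C3 and one to oxygen. The drawing puts the methoxymethyl group and C3 on opposite sides of C6-C1, and C1 is no stereocentre there. The zero of every barrier is the reactant at its lowest located minimum; every barrier here is an electronic energy at B3LYP-D3(BJ)/def2-SVP; nothing was optimised in a solvent model: the gas-phase geometries are kept, and the energy in such a model is computed on them as they are. This step's barrier is 32.7 kcal/mol in the gas phase and 34.3 kcal/mol in a conductor-like polarizable continuum model of acetonitrile: the change of medium shifts the barrier by +1.6 kcal/mol. Taking the 919 counted steps of the class together, the barrier shifts by a median of +1.4 kcal/mol, in eight of ten steps by +0.4 kcal/mol to +2.1 kcal/mol; this step, itself counted, lies within that span. Turning to a further step of this class, the barrier in the conductor-like model of acetonitrile is estimated as the one in the gas phase plus 1.4 kcal/mol, plus or minus 1.0 kcal/mol, the span's greatest distance from the median; the margin tells how well the one medium's barrier can stand in for the other's, nothing on the continuum model's accuracy; at 1.0 kcal/mol the margin is over half of the median's 1.4 kcal/mol: the rule says which way the barrier shifts rather than how far. For the step at hand, 32.7 kcal/mol plus 1.4 kcal/mol gives 34.1 kcal/mol; computed in the conductor-like model of acetonitrile, the barrier is 34.3 kcal/mol, a distance of 0.2 kcal/mol, inside the margin; without the 1.4 kcal/mol of the rule the gap is 1.6 kcal/mol.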